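The bonds to settle in `CC(C)C[C:5]1=[C:7](Cl)[CH2:8][N:2]=[N:9][CH2:4]1>>CC(C)C[C:5]([C:7](Cl)=[CH2:8])=[CH2:4].[N:2]#[N:9]` are C8-N2 and C4-N9, and both have to break. The step drawn here, read from left to right, is a retro-Diels-Alder loss of dinitrogen from a 3,6-dihydropyridazine to a diene. The reactant `CC(C)C[C:5]1=[C:7](Cl)[CH2:8][N:2]=[N:9][CH2:4]1` is a six-membered ring with two nitrogen atoms side by side and one carbon-carbon double bond. Inside that ring, N2 is double-bonded to N9, and C5 is double-bonded to C7. C8 and C4 are methylene carbons, each tied to one ring nitrogen: C8 to N2 and C4 to N9. C7 carries the chlorine atom and sits next to C8. C5 carries the isobutyl group and sits next to C4. The product side has two molecules. One is dinitrogen, `[N:2]#[N:9]`, in which N9-N2 rises to a triple bond. The other is the open-chain diene `[CH2:8]=[C:7](Cl)[C:5](=[CH2:4])CC(C)C`. In the diene, C8-C7 rises to a double bond, C5-C4 rises to a double bond, and C7-C5 drops to a single bond. No pair of atoms is newly joined on the product side: the new double bonds lie between carbons already bonded in the ring. C8 and C4 become the two ends of the diene, with C7 and C5 as its inner carbons. Reaction energies are differences between the separate, relaxed molecules of the two sides; the energies are electronic, in the gas phase; both levels are run on one set of geometries, from B3LYP-D3(BJ)/def2-SVP. For this step the calculation gives a reaction energy of -32.8 kcal/mol at B3LYP/def2-SVP and of -28.6 kcal/mol at B3LYP-D3(BJ)/def2-SVP; the shift is +4.2 kcal/mol. In this class, with 345 steps counted, the median shift is +3.9 kcal/mol and eight of ten fall between +3.3 kcal/mol and +5.6 kcal/mol; this step is among those counted and lies inside that span. On a further step of the class, the reaction energy at B3LYP-D3(BJ)/def2-SVP is estimated as the one at B3LYP/def2-SVP plus 3.9 kcal/mol; the margin is 1.7 kcal/mol, that span's farthest reach from its median; what the margin covers is the shift's spread among the counted steps, not the error of either level. This step by the rule: -32.8 kcal/mol plus 3.9 kcal/mol comes to -28.9 kcal/mol; the calculation at B3LYP-D3(BJ)/def2-SVP has -28.6 kcal/mol; 0.3 kcal/mol apart, inside the margin. For steps of this kind the more reliable ωB97M-V/def2-TZVP puts the reaction energy about 5 kcal/mol lower than B3LYP-D3(BJ)/def2-SVP does, which would make it about -34 kcal/mol for this step.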